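The bonds that have to be made and broken carry their atom labels in the reaction as drawn: `Br[C:9]#[N+:4][O-:1].C[C:2](c1ncco1)=[S:5]>>C[C@:2]1(c2ncco2)[O:1][N:4]=[C:9](Br)[S:5]1`. As drawn, from left to right, this step is a 1,3-dipolar cycloaddition of a nitrile oxide to a thiocarbonyl group. The nitrile oxide `Br[C:9]#[N+:4][O-:1]` is a chain of four heavy atoms: bromine on C9, C9 triply bonded to N4, and N4, with a formal positive charge, bonded to O1, which has a formal negative charge. The thiocarbonyl partner `C[C:2](c1ncco1)=[S:5]` has C2 double-bonded to S5. C2 also bears a methyl group and an oxazole ring, attached through the ring carbon between the ring oxygen and the ring nitrogen. Two new bonds appear on the product side, C9-S5 and O1-C2. No atom leaves its partner in the drawing; C9-N4 is a double bond in the product, and S5-C2 drops to a single bond. The product `C[C@:2]1(c2ncco2)[O:1][N:4]=[C:9](Br)[S:5]1` is one molecule built on a five-membered ring of C2, O1, N4, C9 and S5. C2 is a stereocentre in it, drawn as one enantiomer. The product carries no formal charges.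

Both levels are run on one set of geometries, from B3LYP-D3(BJ)/def2-SVP; a reaction energy is the difference between the separate, relaxed molecules of the two sides; electronic energies in the gas phase are used throughout. From B3LYP/def2-SVP to B3LYP-D3(BJ)/def2-SVP this step's reaction energy goes from -33.5 kcal/mol to -40.5 kcal/mol; the shift is -7.0 kcal/mol. Over 71 counted steps of this class, shifts run from -7.9 kcal/mol to -5.3 kcal/mol in eight cases of ten, with a median of -6.8 kcal/mol; this step, one of those counted, lies inside that span. For a further step in this class, the reaction energy at B3LYP-D3(BJ)/def2-SVP is estimated as the one at B3LYP/def2-SVP less 6.8 kcal/mol, give or take 1.5 kcal/mol (how far the span above reaches from its median); what the margin covers is the shift's spread among the counted steps, not the error of either level. Applied to this step, the rule turns -33.5 kcal/mol into -40.3 kcal/mol (less 6.8 kcal/mol); at B3LYP-D3(BJ)/def2-SVP the calculation gives -40.5 kcal/mol; the difference, 0.2 kcal/mol, is inside the margin. B3LYP-D3(BJ)/def2-SVP puts this step's reaction energy too high: on the same geometries ωB97M-V/def2-TZVP gives -50.1 kcal/mol.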